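Let us begin with what the forecaster could see and what it could not. It had the structures, the bonds that change, the level, the medium and the question; it had no number from the calculation. We write the step on the board: `O=[N+]([O-])/[CH:7]=[CH:8]/[CH:2]=[CH2:9].Fc1ccc(C[CH:4]=[O:5])cc1>>O=[N+]([O-])[C@@H:7]1[CH:8]=[CH:2][CH2:9][O:5][C@@H:4]1Cc1ccc(F)cc1`.

The step drawn here, read from left to right, is a hetero-Diels-Alder reaction of a diene with a heterodienophile.

Partner A is `[CH2:9]=[CH:2]/[CH:8]=[CH:7]/[N+](=O)[O-]`, which bears C2, C7, C8 and C9, and partner B is `[O:5]=[CH:4]Cc1ccc(F)cc1`, which bears C4 and O5.

Now we read the drawing. The nitro group stands on C7, one end of the four-carbon chain of partner A, and C9 is the methylene end at the other. In partner B, C4 is the carbonyl carbon and carries the benzyl group with its ring fluorine, and O5 is the carbonyl oxygen. C7-C4 forms and C9-O5 forms, and a ring closes. Counting round the product, C7, C8, C2, C9, O5 and C4 make a ring of six atoms. C8-C2 rises to a double bond, while C7-C8 and C2-C9 drop to a single bond. C4-O5 drops to a single bond as well. The path on our board is the endo one.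

From here we follow the forecaster. The forecaster reasoned that the nitro group would drain density from the diene and leave a poor donor. It reasoned that the aldehyde carbonyl would itself act as an acceptor. The forecaster concluded that neither partner would supply a strong frontier interaction. The forecaster assumed that no acid would activate the carbonyl, and it expected a further price in free energy from bringing two molecules together. The forecaster inferred its barrier from those two costs.

For the geometry, the forecaster reasoned that the polarization of the carbonyl would make C4 the reactive end of partner B. It expected the carbon-carbon contact to sit close at the saddle point and the carbon-oxygen contact to stay clearly longer. It reasoned that a strongly mismatched pair should pass through a transition state neither very early nor very late, a central one.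

Now we turn to the calculation, and to the geometry first. The path runs in one stage, and the saddle point shows a single imaginary frequency of 519i cm-1.

Across the carbon-carbon contact the optimised structure has a C7-C4 distance of 2.11 Å at the transition state. The forecast of 2.05 Å for C7-C4 turned out 0.06 Å too short, which counts as a hit.

The carbon-oxygen contact comes next, with a C9-O5 distance of 1.94 Å. The forecast of 2.40 Å for C9-O5 turned out 0.46 Å too long.

For comparison on the board, we write down a C7-C4 distance of 1.55 Å at the product end of the path and a C9-O5 distance of 1.42 Å.

To judge progress along the path we need a measure. Bond orders are Wiberg bond orders in the IAO basis and charges are IAO charges, at B3LYP-D3(BJ)/def2-SVP. The bond order of C7-C4 at the transition state, 0.41, and that of C9-O5, 0.40, are about the same. Counted from the reactant side, C7-C4 has covered 43% of the way to its product bond order at the transition state, and C9-O5 has covered 42% of the way to its product bond order. On average the two forming bonds stand at 42% of their change in bond order.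

As for the place of the saddle point on the path, the blind forecast that the transition state would be central holds: the saddle point is central.

Along the path C7-C4 and C9-O5 change together. The motion across the saddle point divides up as well: C7-C4 makes up 51% of the stretching of the two forming bonds in the imaginary mode, and C9-O5 makes up 49% of the stretching of the two forming bonds in the imaginary mode.

The chain of partner A carries its own numbers at this point, with C8-C2 with a bond order of 1.47 at the transition state, C7-C8 with a bond order of 1.34 and C2-C9 with a bond order of 1.40. The carbonyl of partner B has C4-O5 with a bond order of 1.44.

With the geometry on the board we can ask what the climb costs. The level is ωB97M-V/def2-TZVP//B3LYP-D3(BJ)/def2-SVP in the gas phase, the energies are given in free energy (harmonic, 1 M) and a barrier is counted from the separated molecules, unless something else is named.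

The climb comes apart by partner, and we take that view to start with. The 28.2 kcal/mol of electronic energy to distort partner A, the 11.8 kcal/mol of electronic energy to distort partner B and the electronic interaction energy of -26.4 kcal/mol between them add up to the barrier of 13.6 kcal/mol in electronic energy above the separated molecules at B3LYP-D3(BJ)/def2-SVP in the gas phase.

The orbitals of the separated partners go up on the board beside it. The gap from the HOMO of partner B to the LUMO of partner A at B3LYP-D3(BJ)/def2-SVP, 3.8 eV, is smaller than the gap from the HOMO of partner A to the LUMO of partner B at B3LYP-D3(BJ)/def2-SVP, 6.7 eV.

Next come two changes of surroundings. At B3LYP-D3(BJ)/def2-SVP, in electronic energy, the SMD (solvation model based on density) continuum model of acetonitrile in place of the gas phase raises the barrier, counted from the separated molecules, by 3.1 kcal/mol. At B3LYP-D3(BJ)/def2-SVP, in electronic energy, the SMD (solvation model based on density) continuum model of toluene in place of the gas phase raises the barrier, counted from the separated molecules, by 2.6 kcal/mol.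

Between the two ends of the step lies a -9.4 kcal/mol reaction energy in free energy (harmonic, 1 M) between the separate, relaxed molecules of the two sides at ωB97M-V/def2-TZVP//B3LYP-D3(BJ)/def2-SVP in the gas phase.

We have left the barrier itself for the end of our walk along the board. With the saddle point and the minima on both sides kept as optimised at B3LYP-D3(BJ)/def2-SVP, the barrier in free energy (harmonic, 1 M) above the separated molecules in the gas phase comes to 28.9 kcal/mol at B3LYP-D3(BJ)/def2-SVP, 31.2 kcal/mol at M06-2X/6-31G(d), 36.1 kcal/mol at ωB97X-D/6-311+G(d,p), 38.3 kcal/mol at ωB97X-D/def2-TZVP and 36.1 kcal/mol at ωB97M-V/def2-TZVP. The blind forecast of 35.0 kcal/mol for the barrier in free energy (harmonic, 1 M) above the separated molecules at ωB97M-V/def2-TZVP//B3LYP-D3(BJ)/def2-SVP in the gas phase turned out 1.1 kcal/mol too low, which counts as a hit.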